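`C/[CH:4]=[C:5](N)\[C:9](C)=[C:7](/N)O`

A: Start with the groups. C7 carries an amino group and a hydroxyl group, C5 an amino group, and C4 and C9 a methyl group each, in `C/[CH:4]=[C:5](N)\[C:9](C)=[C:7](/N)O`. On the right stands `C[C@@H:4]1[C@:7](N)(O)[C:9](C)=[C:5]1N`.

B: Which bonds must change?

A: In the reactant the double bonds are C4-C5 and C7-C9, joined through C5-C9. C7-C4 forms. C7-C9 drops to a single bond, C5-C4 drops to a single bond, and C5-C9 rises to a double bond. The product holds a ring of four carbons.

B: What would one expect from the structures alone, and in how many stages?

A: The forecaster reasoned that the diene would close through a single cyclic transition state with no intermediate, so the bonds would change in one stage.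

B: And the position of that transition state?

A: The forecaster argued that closure would take away the conjugation of the amino and hydroxyl groups with the double bonds. It reasoned that C7 would end up a quaternary centre in a four-membered ring. The forecaster concluded that the product should lie above the reactant, and that the transition state should be late and close to the product.

B: What about the height of the barrier?

A: The forecaster reasoned that the closure would be the reverse of a demanding ring opening. It thought that the amino and hydroxyl groups would ease the twist by small amounts against those costs.

B: Then follow the path.

A: Unless something else is named, an energy here is an electronic energy at B3LYP-D3(BJ)/def2-SVP in the gas phase, and a barrier is counted from the minimum at the reactant end of the path. Bond orders are Wiberg bond orders in the IAO basis. The bond to watch in the calculation is C7-C4: 1% into the stretch of the path in which the bonds change, the electronic energy at B3LYP-D3(BJ)/def2-SVP in the gas phase stands at 25.4 kcal/mol above the minimum at the reactant end of the path; C7-C4 is 2.77 Å long (bond order 0.08).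

B: How many stages does the bond change take?

A: The blind forecast that the path would run in one stage holds: along the path the bonds change in one stage.

B: Where does the transition state lie?

A: The transition state lies at 54% of the stretch of the path in which the bonds change. The blind forecast that the transition state would be late does not hold: judged by how far the bond changes have come, the transition state is central.

B: How high is the saddle point?

A: The calculation arrives at a barrier of 39.8 kcal/mol in electronic energy above the minimum at the reactant end of the path at B3LYP-D3(BJ)/def2-SVP in the gas phase. Beside it stands a barrier of 42.4 kcal/mol in electronic energy above the minimum at the reactant end of the path at ωB97M-V/def2-TZVP//B3LYP-D3(BJ)/def2-SVP in the gas phase. As to the height, the blind forecast of 37.0 kcal/mol for the barrier in electronic energy above the minimum at the reactant end of the path at B3LYP-D3(BJ)/def2-SVP in the gas phase lies 2.8 kcal/mol under the calculated value.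

B: And C7-C4 beyond the saddle point?

A: 74% into the stretch of the path in which the bonds change, the electronic energy at B3LYP-D3(BJ)/def2-SVP in the gas phase stands at 35.2 kcal/mol above the minimum at the reactant end of the path; C7-C4 is 2.03 Å long (bond order 0.64). At 74% of that stretch the path is not yet at its end: the energy there lies 23.5 kcal/mol above the minimum at the product end of the path. The step as a whole carries a reaction energy of 11.7 kcal/mol in electronic energy between the minima at the two ends of the path at B3LYP-D3(BJ)/def2-SVP in the gas phase.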